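`[H]/N=[C:6](C)/[C:9](C)=[C:1](/O)[O:5]C`

Two oxygens sit on C1 of the reactant, a hydroxyl group and the methoxy oxygen O5, and C1 is double-bonded to C9, which bears a methyl group and is joined by a single bond to C6; C6 bears a second methyl group and a doubly bonded imine nitrogen carrying one hydrogen: `[H]/N=[C:6](C)/[C:9](C)=[C:1](/O)[O:5]C>>[H]/N=[C:6](\C)[O:5]C.C[C:9]#[C:1]O`. The class of this step gathers steps that start from one molecule, drawn from a public data set and recomputed at one level, in each of which, as here, a carbon-oxygen bond forms, a carbon-carbon bond breaks, a carbon-oxygen bond breaks and a carbon-carbon double bond becomes a triple bond. Of a structure only the changing bonds, and which of them have an atom in common, decide on membership; 10 non-hydrogen atoms is the largest member's size. In the open chain of the reactant, O5 and C6 stand three bonds apart, and the atoms that change their bonding lie along one path: O5, C1, C9, C6. One bond forms and two bonds break. C6-O5 forms, joining the methoxy oxygen to the imine carbon. C1-O5 breaks, which takes the methoxy oxygen off C1. C9-C6 breaks, which divides the carbon chain and turns the one molecule into two. At the saddle point the reacting atoms C1, C9, C6 and O5 form a ring of four atoms. C1-C9, drawn as a double bond in the reactant, is a triple bond in the smaller product, where C1 has the hydroxyl group as its one substituent and C9 has the methyl group as its one substituent. In the other product C6 bears the methoxy group in place of C9. Both barriers count from the minimum at the reactant end of the path, at B3LYP-D3(BJ)/def2-SVP, with geometries and harmonic frequencies of that level, as an ideal gas at 298.15 K and 1 atm; in this class one molecule passes through the saddle point. Zero-point energy, thermal enthalpy and entropy all change on the way up; the first two changes, and minus the temperature times the third, make the electronic barrier a free energy of activation. This step has an electronic barrier of 94.8 kcal/mol; in free energy it stands at 90.9 kcal/mol: a correction of -3.9 kcal/mol. -0.3 kcal/mol is the entropy term by itself: translation and nearly all rotation of the single molecule carry through to the saddle point unchanged. The class is counted over 78 steps: their median correction is -3.0 kcal/mol, and four in five of them fall between -4.5 kcal/mol and -2.0 kcal/mol; the step told here lies inside that range. On a further step of the class take 3.0 kcal/mol off the electronic barrier and keep a margin of 1.5 kcal/mol: that held in at least four of five counted steps. Here: 94.8 kcal/mol less 3.0 kcal/mol leaves 91.8 kcal/mol, against 90.9 kcal/mol computed: 0.9 kcal/mol apart, inside the margin.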